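What sits on and next to the reacting atoms can be read off the drawing: `C/[N:5]=[C:9](\C)[O:4][c:3]1ccccc1-c1ccoc1>>C[N:5]([C:9](C)=[O:4])[c:3]1ccccc1-c1ccoc1`.

As drawn, from left to right, this step is a Chapman rearrangement.

What is the reactant? It is an aryl imidate. A benzene ring carries O4 on its ring carbon C3, and O4 is joined to C9, which bears a methyl group and a double bond to N5. N5 carries a methyl group of its own.

What stands next to C3? One of the two ring carbons bonded to C3 holds a furan ring, joined through a furan carbon that has no bond to the furan oxygen. C3 bears no hydrogen: its three partners are O4 and those two ring carbons.

How are the new partners placed in the reactant? The chain runs C3, O4, C9, N5, which puts N5 three bonds from C3. O4 and N5 share C9 as their neighbour.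

What is the product? It is an acetamide, an isomer of the reactant, and both are neutral as drawn. N5 is bonded to C3, to its methyl group and to C9, and C9 bears its methyl group and a double bond to O4.

Which bonds change? C3-N5 forms and C3-O4 breaks, as C3 passes from O4 to N5. O4-C9 rises to a double bond, and C9-N5 drops to a single bond.

The barriers told here are electronic energies, all at B3LYP-D3(BJ)/def2-SVP; as its zero a barrier has the reactant at its lowest located minimum; no structure was relaxed in a solvent model: each such model acts on the gas-phase geometries as they are.

From the gas phase to a conductor-like polarizable continuum model of toluene this step's barrier goes from 40.0 kcal/mol to 39.3 kcal/mol: a change of -0.7 kcal/mol.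

Taking the 151 counted steps of the class together, eight of ten shifts lie from -1.9 kcal/mol to -0.6 kcal/mol, around a median of -1.1 kcal/mol; this step belongs to those counted and lies within that span.

Turning to a further step of this class, take 1.1 kcal/mol off its barrier in the gas phase to estimate the one in the conductor-like model of toluene, the margin being 0.8 kcal/mol, the farthest that the span runs from its median; the margin takes up the spread of the shift: how near a continuum model comes to a real solvent is another matter; the margin of this class is larger than half of its median shift (0.8 kcal/mol against 1.1 kcal/mol): in eight of ten counted steps the barrier shifts the same way, by -1.9 kcal/mol at one end and -0.6 kcal/mol at the other.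

Taking this step as the case, 40.0 kcal/mol less 1.1 kcal/mol is 38.9 kcal/mol; the barrier computed in the conductor-like model of toluene is 39.3 kcal/mol, and that leaves 0.4 kcal/mol, inside the margin; had nothing been taken off, 0.7 kcal/mol would lie between the two.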